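`Cc1ccc2[nH]c([CH2:2][S:7]c3nnc(-c4ccccc4)o3)nc2c1.O=C1c2ccccc2C(=O)[N:8]1[O:1]`

Where does the hydrogen H2 stand at the transition state of the step `Cc1ccc2[nH]c([CH2:2][S:7]c3nnc(-c4ccccc4)o3)nc2c1.O=C1c2ccccc2C(=O)[N:8]1[O:1]>>Cc1ccc2[nH]c([CH:2][S:7]c3nnc(-c4ccccc4)o3)nc2c1.O=C1c2ccccc2C(=O)[N:8]1[OH:1]`, and what does that transition state cost?

The reaction is a hydrogen atom transfer to the phthalimide N-oxyl radical.

Take the drawn structures. In the substrate, C2 is a methylene carbon carrying H2 and one further hydrogen. C2 is bonded to S7 and to the carbon between the two nitrogens of a five-membered ring, and that ring is fused to a benzene ring with a methyl group. S7 is also bonded to a second five-membered ring, which holds two nitrogens and one oxygen and bears a phenyl group. In the phthalimide oxyl, O1 is bonded to N8, and N8 stands between two carbonyl groups in a five-membered ring fused to a benzene ring.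

As drawn, C2-H2 breaks and H2-O1 forms. The product from the substrate keeps S7 on C2, and the other product keeps O1 on N8. How long are the breaking and forming bonds at the saddle point? And do C2-S7 and N8-O1, each drawn as a single bond on both sides, keep their lengths?

For the hydrogen in transfer, the computation returns C2-H2 of length 1.09 Å at the start of the path and H2-O1 at 0.98 Å in the path's last minimum. The saddle point shows lengths of 1.24 Å for H2-O1 and 1.31 Å for C2-H2. On the sulfur side, the optimised structures have C2-S7 of length 1.85 Å in the path's first minimum, C2-S7 at 1.74 Å in the transition structure and C2-S7 at 1.71 Å in the path's last minimum. On the oxyl side, the corresponding values are N8-O1 at 1.25 Å at the start of the path, N8-O1 at 1.33 Å in the transition structure and N8-O1 at 1.37 Å at the path's end.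

The energies remain. For these, gas-phase free energy (298 K and 1 atm, low modes after Grimme) is meant, measured from the partners' complex.

Behind energies and coordinates stands OrbMol v2, which is a neural network potential. The potential imitates ωB97M-V with def2-TZVPD. A small network taught on like steps at the potential's target DFT level adjusted the electronic energies and left the geometries unchanged.

How high is this step, and where does it finish? The computed step has a barrier that comes to 23.1 kcal/mol. It closes with an 11.9 kcal/mol reaction energy, between the minima at either end, the products lying together as one complex. The barrier is counted from a single conformer and arrangement of the partners, and a lower one may exist. Thermal terms stem from the potential without the correction.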